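A: Let us read the reactant as drawn, `C[CH2:3]O[C@H:1](C)[O:9]N`. C1 carries a methyl group, a hydrogen, the ether oxygen and O9, and O9 carries the amino group. C3 sits on the other side of that ether oxygen and carries a methyl group and H3.

B: And the products?

A: They are `C[C@H:3]1O[C@@H:1]1C` and `N[OH:9]`. C1-C3 forms and makes a three-membered ring with the ether oxygen. O9-H3 forms as well. C3-H3 breaks, and C1-O9 breaks.

B: What would one say of the hydrogen at the saddle point, with the structures alone?

A: The forecaster reasoned that the ether oxygen would help C1 to let O9 go. It pictured O9 as anionic and therefore able to pull H3 from C3. The forecaster argued that the carbon left behind would be very basic, so that H3 should sit well over toward O9. It expected C3-H3 to be clearly stretched and O9-H3 to be close to a finished bond. With such lengths the forecaster judged that C3-H3 should be slightly further along than O9-H3.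

B: And the height of the barrier?

A: The forecaster mistook C3-H3, which is α to the ether oxygen, for an unactivated bond from carbon to hydrogen, and thought that such a bond would cost a great deal. It reasoned that the angle at the ether oxygen would have to be squeezed hard, and that nothing would steady separated charge.

The saddle point and the energies are the RGD1 data set's: electronic energies at B3LYP-D3/TZVP in the gas phase, each side as the set optimised it, each molecule on its own. The set assigned the saddle point to this reaction with a trained classifier and reports no path followed from it at a DFT level. Bond orders (Wiberg, IAO basis) and IAO charges are ours, at B3LYP-D3(BJ)/def2-SVP on the set's geometries.

B: How long are the four bonds at the saddle point, where the reacting atoms form a ring of four?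

A: The optimised structure has 2.01 Å for C1-C3 and 1.28 Å for O9-H3 and 1.36 Å for C3-H3 and 2.63 Å for C1-O9 at the transition state.

B: Take the hydrogen's two bonds.

A: The forecast of 1.45 Å for C3-H3 is 0.09 Å longer than the calculated value and counts as a hit. For the new bond to oxygen, the forecast of 1.20 Å for O9-H3 is 0.08 Å shorter than the calculated value and counts as a hit.

B: How far has each of the four come?

A: In shares of bond order, C1-O9 has made 80% of its change in bond order, and C1-C3 has made 26% of its change in bond order. The two bonds at C1 compare like this: at the transition state, C1-C3 is less advanced than C1-O9.

B: And the pair at H3?

A: There C3-H3 has made 48% of its change in bond order at the transition state, and O9-H3 has made 43% of its change in bond order. On that pair: the blind forecast that C3-H3 would be further along than O9-H3 at the transition state stays open: the calculation does not settle it.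

B: Where does the saddle point stand overall?

A: The four forming and breaking bonds have made 49% of their change in bond order on average at the transition state, and the transition state is central.

B: Now the energies. How high is the climb?

A: The calculation finds an 86.1 kcal/mol barrier above the reactant. As to its height, the blind forecast of 82.0 kcal/mol for the barrier lies 4.1 kcal/mol under the calculated value.

B: How do the two sides compare?

A: The step comes with a reaction energy of 23.5 kcal/mol.

B: And the way back?

A: The back reaction faces a reverse barrier above the separate products that comes to 62.6 kcal/mol.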